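The bonds to be made and broken stand in the reaction `[CH3:9][OH:4].FC(F)[C:7](C1CCC1)=[O:5]>>[CH2:9]=[O:4].FC(F)[C@H:7](C1CCC1)[OH:5]`: H9-C7 forms, H4-O5 forms, H9-C9 breaks and O4-H4 breaks. As drawn, from left to right, this step is an uncatalysed transfer of two hydrogens from an alcohol to a carbonyl group. The alcohol is methanol, `[CH3:9][OH:4]`: C9 bears three hydrogens, H9 among them, and O4, which bears H4. The carbonyl partner is the ketone `[O:5]=[C:7](C(F)F)C1CCC1`, whose carbonyl carbon C7 is double-bonded to O5 and carries a difluoromethyl group and a cyclobutyl ring of four carbons. H9 passes from C9 to C7, and H4 passes from O4 to O5. C9-O4 rises to a double bond. C7-O5 drops to a single bond. The products are formaldehyde, `[CH2:9]=[O:4]`, and the alcohol `[OH:5][C@H:7](C(F)F)C1CCC1`. In that alcohol, C7 is drawn as a stereocentre with four different substituents: the former H9, the hydroxyl oxygen O5 with the former H4, the difluoromethyl group and the cyclobutyl ring. Barriers are told in electronic energy, at B3LYP-D3(BJ)/def2-SVP; every structure stays as optimised in the gas phase; a solvent model changes the energy alone; each barrier stands above the separated molecules. From a conductor-like polarizable continuum model of acetonitrile to the SMD (solvation model based on density) continuum model of acetonitrile this step's barrier goes from 21.2 kcal/mol to 20.3 kcal/mol: a change of -0.9 kcal/mol. Across the 249 steps counted in this class, a median shift of -0.8 kcal/mol is found, and a span of -1.0 kcal/mol to -0.5 kcal/mol for eight of ten; this step belongs to those counted and lies within that span. As for a further step of this class, take 0.8 kcal/mol off its barrier in the conductor-like model of acetonitrile to estimate the one in the SMD model of acetonitrile; the margin on that is 0.3 kcal/mol, the farthest that the span runs from its median; such a margin leaves each model's own error aside. Worked through for this step, 21.2 kcal/mol less 0.8 kcal/mol equals 20.4 kcal/mol, beside 20.3 kcal/mol computed in the SMD model of acetonitrile, a distance of 0.1 kcal/mol, inside the margin; had nothing been taken off, 0.9 kcal/mol would lie between the two. On the same geometries the more reliable ωB97M-V/def2-TZVP puts this step's gas-phase barrier 9.5 kcal/mol higher than B3LYP-D3(BJ)/def2-SVP does.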